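`CC(C)(C)/[N:4]=[C:5](\C)[N-:8][N+:6]#[C:7]C`

Which bond has to be made, which has to be broken, and what becomes of the other bonds among N4, C5, N8, N6 and C7 in `CC(C)(C)/[N:4]=[C:5](\C)[N-:8][N+:6]#[C:7]C>>CC(C)(C)[n:4]1[c:7](C)[n:6][n:8][c:5]1C`? The step drawn here, read from left to right, is a ring closure of an N-imidoyl nitrile imine to a 4H-1,2,4-triazole. One bond has to be made, C7-N4, and none has to be broken. The reactant is an open chain with the sequence N4, C5, N8, N6, C7, and N4 and C7 stand at its two ends. N4 is an imine nitrogen that bears a tert-butyl group and is double-bonded to C5. C5 bears a methyl group and is singly bonded to N8. The chain carries two formal charges, a negative one on N8 and a positive one on N6. N6 is triply bonded to C7, which bears the second methyl group. The new bond C7-N4 closes a five-membered ring, and the product carries no formal charge. In one drawing of that ring, N8-C5 rises to a double bond and C5-N4 drops to a single bond, while C7-N6 is a double bond where the reactant has a triple bond. Nothing was optimised in a solvent model: the gas-phase geometries are kept, and the energy in such a model is computed on them as they are; the barriers told here are electronic energies, all at B3LYP-D3(BJ)/def2-SVP; each barrier stands above the reactant at its lowest located minimum. From the gas phase to a conductor-like polarizable continuum model of acetonitrile this step's barrier goes from 3.9 kcal/mol to 4.5 kcal/mol; the shift with the change of medium is +0.6 kcal/mol. Among the steps counted for the class, 44 in all, the median of the shifts is +0.9 kcal/mol, and +0.3 kcal/mol to +1.4 kcal/mol is the span of eight in ten; this step, itself counted, lies within that span. Turning to a further step of this class, to get the barrier in the conductor-like model of acetonitrile, add 0.9 kcal/mol to the one in the gas phase; the margin on that is 0.6 kcal/mol (so far does the span reach from its median); that margin is on the change of medium alone; the margin of this class is larger than half of its median shift (0.6 kcal/mol against 0.9 kcal/mol): in eight of ten counted steps the barrier shifts the same way, by +0.3 kcal/mol at one end and +1.4 kcal/mol at the other. Worked through for this step, 3.9 kcal/mol plus 0.9 kcal/mol equals 4.8 kcal/mol, beside 4.5 kcal/mol computed in the conductor-like model of acetonitrile; the two lie 0.3 kcal/mol apart, inside the margin; without the 0.9 kcal/mol of the rule the gap is 0.6 kcal/mol.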